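In `c1cc(/[CH:2]=[CH:6]\[CH2:7][N:3]=[N+:5]=[N-:4])ccn1>>c1cc([C@@H:2]([N:4]=[N+:5]=[N-:3])[CH:6]=[CH2:7])ccn1`, C2 bears the pyridine ring, attached through the ring carbon opposite the ring nitrogen, and one hydrogen; a double bond joins it to C6, which bears one hydrogen and the methylene carbon C7. The pyridine ring and C7 stand cis across that double bond.

As drawn, from left to right, this step is a [3,3]-sigmatropic shift of an allylic azide (Winstein rearrangement).

C7 carries the azide group through N3. N5 is the central azide nitrogen, with the positive formal charge, and N4 is the terminal one, with the negative formal charge. The six atoms C2, C6, C7, N3, N5 and N4 make an open chain in the reactant, with C2 and N4 at its ends. In this step, N4-C2 forms and N3-C7 breaks. C6-C2 drops to a single bond, and C7-C6 rises to a double bond. In the product, C2 bears the azide group through N4 and a vinyl group made up of C6 and C7, while N3 is the terminal nitrogen with the negative formal charge. C2 is a stereocentre, drawn as one enantiomer.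

Electronic energies in the gas phase, barriers from the reactant at its lowest located minimum; both levels on geometries from B3LYP-D3(BJ)/def2-SVP.

29.6 kcal/mol at B3LYP/def2-SVP, 26.8 kcal/mol at B3LYP-D3(BJ)/def2-SVP: this step's barrier moves by -2.8 kcal/mol between the two.

The 141 steps of its class computed alike show -2.5 kcal/mol in the median for that change, eight of ten between -3.1 kcal/mol and -1.7 kcal/mol: this step lies inside that span.

The class's median added to the barrier at B3LYP/def2-SVP estimates the barrier at B3LYP-D3(BJ)/def2-SVP for a next step computed alike, 0.8 kcal/mol being the allowance: in the class itself that held for eight of ten or more of the steps.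

Left as they are, this step's two barriers are 2.8 kcal/mol apart; once the median is added the distance is 0.3 kcal/mol (the sum: 27.1 kcal/mol): within the allowance.

The 141 steps counted include this step.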